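`O=[C:8]([N:6]=[N+:1]=[N-:9])[CH2:4]CCc1ccccc1>>[N:9]#[N:1].O=[C:8]=[N:6][CH2:4]CCc1ccccc1`

`CN(C)C(=O)C[CH2:4][C:8](=O)[N:6]=[N+:1]=[N-:9]>>CN(C)C(=O)C[CH2:4][N:6]=[C:8]=O.[N:1]#[N:9]`

One class holds both reactions shown: taken from left to right as drawn, either one is a Curtius rearrangement.

The single change between the two structures is the group at the end of the chain: the benzyl member carries a benzyl group where the dimethylcarbamoyl member carries a dimethylcarbamoyl group. The left-hand side of each reaction holds one molecule, an acyl azide, in which the carbonyl carbon C8 bears the methylene carbon C4 and the azide chain of N6, N1 and N9. The right-hand side holds two molecules: dinitrogen, made up of N1 and N9, and an isocyanate, in which C8 stands between the carbonyl oxygen and N6, and N6 bears C4. For both reactions, the right-hand side has the new bond C4-N6. C4-C8 and N6-N1 break. C8-N6 rises to a double bond, and N1-N9, drawn double on the left-hand side, is drawn triple on the right-hand side. The changed group sits further off on both sides: it is bonded to an unlabelled methylene carbon, and that carbon is bonded to C4.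

The reaction energies compared are electronic ones, for the gas phase; two reaction energies within 1.0 kcal/mol of each other are too close to call; otherwise the more negative one is named as the lower; structures are not part of the comparison: reactants and products are those optimised at B3LYP-D3(BJ)/def2-SVP for both levels; one definition serves both members: right-hand side less left-hand side, taken between the separate, relaxed molecules of the two sides. For the reaction energy at M06-2X/def2-TZVP the calculation returns -53.0 kcal/mol for the benzyl member and -51.3 kcal/mol for the dimethylcarbamoyl member: a difference of 1.7 kcal/mol, and the benzyl member lies lower. At ωB97M-V/def2-TZVP the benzyl member shows a reaction energy of -52.6 kcal/mol, the dimethylcarbamoyl member one of -51.5 kcal/mol; the two differ by 1.1 kcal/mol, with the benzyl member the lower. Subtracting the benzyl member's reaction energy from the dimethylcarbamoyl member's gives the energy of a formal exchange: the dimethylcarbamoyl member's reaction forwards, the benzyl member's backwards. The step from M06-2X/def2-TZVP to ωB97M-V/def2-TZVP changes the reaction energy of the benzyl member by +0.4 kcal/mol and that of the dimethylcarbamoyl member by -0.2 kcal/mol; the difference between the two changes by 0.6 kcal/mol, from +1.7 kcal/mol to +1.1 kcal/mol. Within the class (297 counted pairs from 203 reactions), one reaction energy shifts by 0.2 kcal/mol and a pair's difference by 0.1 kcal/mol (median sizes); in eight pairs out of ten the difference changes by 0.3 kcal/mol at most; ranking is possible at M06-2X/def2-TZVP for 143 pairs: at ωB97M-V/def2-TZVP the ranking comes out the same in 138, opposite in none, too close to call in 5; this pair is part of that count. If a further pair from the class is to be judged, the difference at M06-2X/def2-TZVP serves as the estimate at ωB97M-V/def2-TZVP, to within 0.3 kcal/mol eight times out of ten; in 138 of the 143 ranked pairs the lower member stays the same; for a single reaction energy the median shift is 0.2 kcal/mol, two times the difference's 0.1 kcal/mol or more; whether either level is right in itself, these counts do not say. This pair: a change of 0.6 kcal/mol in the difference, outside the 0.3 kcal/mol that covers eight pairs in ten; the benzyl member stays the lower member, at M06-2X/def2-TZVP and at ωB97M-V/def2-TZVP.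

How often such an estimate holds was counted on some computed cases of the class; for further cases it may hold less often.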